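Let us write the step on the board, `N#C[C:1]#[N+:7][O-:4].FC(F)(F)/[N:5]=[CH:8]/c1ccccc1>>N#C[C:1]1=[N:7][O:4][C@@H:8](c2ccccc2)[N:5]1C(F)(F)F`, and begin with the bonds: C1-N5 and O4-C8 have to be made, and no bond is broken outright. C1-N7 drops from a triple to a double bond, and N5-C8 drops to a single bond. As drawn, from left to right, this step is a 1,3-dipolar cycloaddition of a nitrile oxide to an imine. Partner A is `N#C[C:1]#[N+:7][O-:4]`, which bears C1, O4 and N7, and partner B is `FC(F)(F)/[N:5]=[CH:8]/c1ccccc1`, which bears N5 and C8.

Now we look at what sits on the reacting atoms. C1 carries the cyano group, N5 carries the trifluoromethyl group, and C8 carries the phenyl ring and a hydrogen. The product is a five-membered ring. Around it run C1, N7, O4, C8 and N5.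

How far apart are the atoms of each new bond at the saddle point? The transition state, with a single imaginary frequency of 428i cm-1, has C1-N5 at 1.99 Å and O4-C8 at 2.42 Å at the transition state. In the finished ring we find C1-N5 measuring 1.41 Å at the product end of the path and O4-C8 measuring 1.45 Å.

By bond order is meant the Wiberg bond order in the IAO basis, by charge the IAO charge, at B3LYP-D3(BJ)/def2-SVP. How far has each new bond come? C1-N5 has covered 34% of the way to its product bond order at the transition state, and O4-C8 has covered 19% of the way to its product bond order. On average the two forming bonds stand at 26% of their change in bond order, and the transition state is early.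

Which partner gives electrons on the way to this point? Partner B has given up 0.10 e of charge at the transition state, and partner A has taken up 0.10 e of charge at the transition state. We can set the frontier orbitals beside those charges: the gap from the HOMO of partner A to the LUMO of partner B at B3LYP-D3(BJ)/def2-SVP, 6.2 eV, is larger than the gap from the HOMO of partner B to the LUMO of partner A at B3LYP-D3(BJ)/def2-SVP, 5.1 eV.

Now we turn to the energies. Energies are given in free energy (harmonic, 1 M) at ωB97M-V/def2-TZVP//B3LYP-D3(BJ)/def2-SVP in the gas phase and a barrier is counted from the complex of the two partners, unless something else is named. What does it cost to bend each partner into shape? The electronic distortion energy of partner A at B3LYP-D3(BJ)/def2-SVP in the gas phase, 22.5 kcal/mol, is larger than that of partner B, 3.1 kcal/mol. How high is the climb? The calculation gives a 20.8 kcal/mol barrier in free energy (harmonic, 1 M) above the complex of the two partners at ωB97M-V/def2-TZVP//B3LYP-D3(BJ)/def2-SVP in the gas phase. And where does the step end? We arrive at a -25.9 kcal/mol reaction energy in free energy (harmonic, 1 M) between the minima at the two ends of the path at ωB97M-V/def2-TZVP//B3LYP-D3(BJ)/def2-SVP in the gas phase.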